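Start with what sits on the reacting atoms in `[CH:4]#[N+:9][S-:3].Cc1cccc([C:7](C)=[O:2])c1>>Cc1cccc([C@:7]2(C)[S:3][N:9]=[CH:4][O:2]2)c1`. The step drawn here, read from left to right, is a 1,3-dipolar cycloaddition of a nitrile sulfide to a carbonyl group. The left-hand molecule, `[CH:4]#[N+:9][S-:3]`, is a chain of three heavy atoms with one hydrogen as its sole substituent. That hydrogen sits on C4, the carbon end of the chain, and C4 is joined to N9 by a triple bond. N9 carries the formal positive charge and is bonded to S3, which carries the formal negative charge and bears nothing else. The right-hand molecule, `C[C:7](=[O:2])c1cccc(C)c1`, is a ketone. Its carbonyl carbon, C7, holds a methyl group and a benzene ring, and that ring has a second methyl group in the meta position relative to C7. O2 is the carbonyl oxygen, doubly bonded to C7 and bearing nothing else. The ends of the chain pair up with the two carbonyl atoms: the carbon end C4 goes to the oxygen O2, and the sulfur end S3 goes to the carbonyl carbon C7. So C4-O2 forms as a new bond, and S3-C7 forms as a new bond. O2-C7 drops to a single bond. C4-N9, drawn as a triple bond in the reactant, is drawn as a double bond in the product. The product, `Cc1cccc([C@@:7]2(C)[O:2][CH:4]=[N:9][S:3]2)c1`, is a neutral molecule with a new five-membered ring that runs through C7, S3, N9, C4 and O2. C4 keeps its hydrogen, and C7 now carries four different groups: the methyl group, the benzene ring, O2 and S3. Gas phase, electronic energies, barriers from the separated molecules; the geometries come from B3LYP-D3(BJ)/def2-SVP. At B3LYP/def2-SVP this step's barrier is 12.3 kcal/mol, at B3LYP-D3(BJ)/def2-SVP 5.3 kcal/mol: a move by -7.0 kcal/mol. That move has a median of -7.5 kcal/mol in its class (42 steps computed alike) and runs from -8.9 kcal/mol to -5.9 kcal/mol in eight of ten: this step lies inside that span. For a next step of this class computed alike: add the class's median to the barrier at B3LYP/def2-SVP and allow for 1.6 kcal/mol: in eight of ten or more of these steps the sum lay that near the barrier at B3LYP-D3(BJ)/def2-SVP. For this step the sum is 4.8 kcal/mol and the barrier at B3LYP-D3(BJ)/def2-SVP 5.3 kcal/mol: 0.5 kcal/mol apart, within the allowance; taken as it is, the barrier at B3LYP/def2-SVP misses that at B3LYP-D3(BJ)/def2-SVP by 7.0 kcal/mol; this step is one of the 42 steps counted.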